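A: Start from the drawing, `C[C:8]1=[C:7](O)C[CH:3](O)[C:9]1=O`. It is a five-membered ring. C8 carries a methyl group, C7 carries a hydroxyl group, C3 carries a hydrogen and a second hydroxyl group, and C9 is the carbonyl carbon. C8 sits between C7 and C9, and an unlabelled methylene joins C7 to C3.

B: And the product?

A: `C[C:8](=[C:9]=O)[C:7]1(O)C[CH:3]1O`. C3-C9 breaks and C3-C7 forms. The methylene, C3 and C7 then make a three-membered ring, and C9 stands outside it as the end of a ketene on C8. The double bond drawn at C7-C8 drops to a single bond, and C9-C8 rises to a double bond.

B: So C3 moves from one end of the C7, C8, C9 chain to the other. What would one say from the drawing alone?

A: A forecaster who saw only the structures reasoned that the reactant is a conjugated array in a relaxed ring. It reasoned that the product pays for a small ring and a cumulated ketene. The forecaster concluded that the step should cost a great deal of energy, and that its saddle point should lie late, close to the product.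

B: And the sequence of the two bonds at C3?

A: The forecaster expected the old bond at C3 to stretch before the new one closes. It pictured C3 swinging across the three-carbon unit in one continuous motion, and it expected a single stage with no shelf on the way.

B: Then walk the path. Conventions, please, so that I know what I am hearing.

A: For the energies, the level is B3LYP-D3(BJ)/def2-SVP in the gas phase and the energies are given in electronic energy, unless something else is named; a barrier is counted from the minimum at the reactant end of the path. For the bonding, charges are IAO charges and bond orders are Wiberg bond orders in the IAO basis.

B: Take a point on the way up. Where does C3 stand between its two partners?

A: In the calculation, at 25% of the stretch of the path in which the bonds change the electronic energy at B3LYP-D3(BJ)/def2-SVP in the gas phase is 67.6 kcal/mol above the minimum at the reactant end of the path, with C3-C7 at 2.07 Å (bond order 0.16), C3-C9 at 1.96 Å (0.60).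

B: Next I want the top. Where is it?

A: The transition state lies at 47% of the stretch of the path in which the bonds change. The reacting atoms C3, C7, C8 and C9 form a ring of four atoms there.

B: How does that sit with the placement given beforehand?

A: The blind forecast that the transition state would be late does not hold: judged by how far the bond changes have come, the transition state is central.

B: Now a point on the far side, again with an eye on the two distances from C3.

A: On the way to the product, at 76% of the stretch of the path in which the bonds change the electronic energy at B3LYP-D3(BJ)/def2-SVP in the gas phase is 67.4 kcal/mol above the minimum at the reactant end of the path, with C3-C7 at 1.78 Å (bond order 0.70), C3-C9 at 2.54 Å (0.07).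

B: Is there a marker for each bond separately?

A: Two. C3-C9 is half changed at 34% of the stretch of the path in which the bonds change, and C3-C7 is half changed at 52% of that stretch.

B: What of the sequence, then?

A: The blind forecast that C3-C9 would change before C3-C7 along the path has the numbers leaning in its favour: they put C3-C9 ahead, though not by enough on every measure for a firm call.

B: Does anything interrupt the motion along the way?

A: On the shape of the path, the forecast that the path would run in one stage holds: the path runs in one stage.

B: That leaves the height.

A: The path's own top gives a barrier in electronic energy above the minimum at the reactant end of the path at B3LYP-D3(BJ)/def2-SVP in the gas phase that comes to 75.6 kcal/mol. A single-point energy on the same geometries yields a barrier in electronic energy above the minimum at the reactant end of the path at ωB97M-V/def2-TZVP//B3LYP-D3(BJ)/def2-SVP in the gas phase that comes to 79.2 kcal/mol.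

B: And against the figure named in advance?

A: As for the height, the blind forecast of 48.0 kcal/mol for the barrier in electronic energy above the minimum at the reactant end of the path at B3LYP-D3(BJ)/def2-SVP in the gas phase came out 27.6 kcal/mol too low.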